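I start with what is drawn: `Clc1ccc([C@@H:3]([CH:9]=[CH2:4])[S:2][C:5]#[N:1])cc1>>Clc1ccc(/[CH:3]=[CH:9]/[CH2:4][N:1]=[C:5]=[S:2])cc1`. That is the 4-chlorophenyl member. C3 carries the aryl ring, the sulfur S2 and a vinyl unit made of C9 and C4. S2 is joined to the cyano carbon C5, and C5 to N1. The other member is `[CH2:4]=[CH:9][C@@H:3]([S:2][C:5]#[N:1])C1CCCC1`. There a cyclopentyl group stands on C3 in place of the aryl ring. The varied group sits directly on C3, an atom that loses a bond.

What has to happen is clear from the drawing. N1-C4 forms and S2-C3 breaks. C3-C9 and S2-C5 rise to double bonds, C9-C4 drops to a single bond, and N1-C5 drops from a triple to a double bond. At the transition state the reacting atoms form a ring of six atoms. I fix that picture and move on.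

What would the group on C3 do? From the structures one would expect C3 to take on partial cationic or radical-like character at the transition state. The forecaster reasoned that the aryl ring would stabilize this by conjugation with the developing double bond. The forecaster judged that the para chlorine would keep that benefit. A cyclopentyl group should offer no extended conjugation. The forecaster thought the benzylic carbon-sulfur bond would be weaker in the reactant. The forecaster expected the 4-chlorophenyl member to have the lower barrier and guessed a size for the gap.

Unless something else is named, an energy here is an electronic energy at ωB97M-V/def2-TZVP on geometries from B3LYP-D3(BJ)/def2-SVP in the gas phase, and a barrier is counted from the reactant at its lowest located minimum. As for which member, the blind forecast that the 4-chlorophenyl member would have the lower barrier holds: the barrier in electronic energy above the reactant at its lowest located minimum at ωB97M-V/def2-TZVP//B3LYP-D3(BJ)/def2-SVP in the gas phase for the cyclopentyl member, 24.8 kcal/mol, is higher than that for the 4-chlorophenyl member, 22.5 kcal/mol. Now the gap itself. The barrier in electronic energy above the reactant at its lowest located minimum at ωB97M-V/def2-TZVP//B3LYP-D3(BJ)/def2-SVP in the gas phase of the 4-chlorophenyl member lies 2.3 kcal/mol below that of the cyclopentyl member. The blind forecast of 3.5 kcal/mol for the gap by which the 4-chlorophenyl member would lie below the other, both barriers taken in electronic energy above the reactant at its lowest located minimum at ωB97M-V/def2-TZVP//B3LYP-D3(BJ)/def2-SVP in the gas phase, came out 1.2 kcal/mol too large, which counts as a hit. A second pair of barriers stands beside these: the barrier in electronic energy above the reactant at its lowest located minimum at B3LYP-D3(BJ)/def2-SVP in the gas phase for the 4-chlorophenyl member, 11.8 kcal/mol, is lower than that for the cyclopentyl member, 16.3 kcal/mol.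

Now I go to the two transition states and take each bond alone. By bond order is meant the Wiberg bond order in the IAO basis, by charge the IAO charge, at B3LYP-D3(BJ)/def2-SVP. The group sits on C3, and C3 holds the breaking bond. I take S2-C3 now. The cyclopentyl member has S2-C3 measuring 2.66 Å at the transition state of the cyclopentyl member. The 4-chlorophenyl member has S2-C3 measuring 2.69 Å at the transition state of the 4-chlorophenyl member.

I turn to the forming bond at the other end of the ring. N1-C4 at the transition state of the cyclopentyl member, 2.18 Å, is shorter than that bond at the transition state of the 4-chlorophenyl member, 2.25 Å.

How do the two bonds stand against each other within each member? At the transition state of the cyclopentyl member, N1-C4 is less advanced than S2-C3. At the transition state of the 4-chlorophenyl member, S2-C3 is further along than N1-C4. Along the path, the transition state is central in both members.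

Now the charges. The two members are about the same in the charge on N1, the charge on S2, the charge on C3 and the charge on C4, all at the transition state. I note that and go on to where the step ends. The reaction energy in electronic energy between the reactant and the product, each at its lowest located minimum at ωB97M-V/def2-TZVP//B3LYP-D3(BJ)/def2-SVP in the gas phase for the cyclopentyl member, -4.4 kcal/mol, is higher than that for the 4-chlorophenyl member, -7.7 kcal/mol.

Does the N1-C4 distance at the transition state go along with the barrier here?

In this pair the lower barrier in electronic energy above the reactant at its lowest located minimum at ωB97M-V/def2-TZVP//B3LYP-D3(BJ)/def2-SVP in the gas phase goes with the longer N1-C4 distance at the transition state.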